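What can be trusted here before any number arrives? Only the drawing, so start with that: `[CH2:1]=[CH2:7].[H]/N=C(/N)[C:4](N)([OH:8])[NH2:3]>>[H]/N=C(N)\[C:4](N)=[N:3]\[H].[CH3:1][CH2:7][OH:8]`. C4 carries four groups: the hydroxyl group with O8, the amino group with N3, a second amino group, and a neighbouring carbon that holds an amino group and a double bond to nitrogen. The hydroxyl group and the amino group that holds H3 therefore sit on one and the same carbon. The other molecule is ethene, with C1 and C7 joined by a double bond and hydrogens alone on each carbon.

What must change? C1-H3 forms and C7-O8 forms, while H3-N3 breaks and O8-C4 breaks. C4-N3 rises to a double bond, and C7-C1 drops to a single bond. One product is ethanol, with O8 on C7 and the former H3 on C1.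

At the saddle point, optimised at B3LYP-D3(BJ)/def2-SVP, the reacting atoms form a ring of six atoms. The minima on both sides were optimised at that level too, and every other level here is a single point on those geometries. So what has to be known? How high is this saddle point at each level, and in which direction does each change of level act?

Unless something else is named, an energy here is an electronic energy at B3LYP-D3(BJ)/def2-SVP in the gas phase, and a barrier is counted from the separated molecules. The sceptic asks for the shifts ahead of the barriers, beginning with one term of the geometry's own level: at B3LYP-D3(BJ)/def2-SVP, in electronic energy, the D3(BJ) dispersion term lowers the barrier, counted from the separated molecules, by 6.3 kcal/mol. Next comes a single point with another functional and another basis set. Going from B3LYP-D3(BJ)/def2-SVP to ωB97M-V/def2-TZVP//B3LYP-D3(BJ)/def2-SVP, in electronic energy in the gas phase, raises the barrier, counted from the separated molecules, by 11.1 kcal/mol.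

Those are differences. What are the barriers themselves? With the saddle point and the minima on both sides kept as optimised at B3LYP-D3(BJ)/def2-SVP, the barrier in electronic energy above the separated molecules in the gas phase comes to 48.8 kcal/mol at B3LYP-D3(BJ)/def2-SVP, 55.1 kcal/mol at B3LYP/def2-SVP and 59.9 kcal/mol at ωB97M-V/def2-TZVP.

Does the reaction energy need the same check? The geometry's own level comes to a -7.8 kcal/mol reaction energy in electronic energy between the separate, relaxed molecules of the two sides at B3LYP-D3(BJ)/def2-SVP in the gas phase. Beside it stands a -9.2 kcal/mol reaction energy in electronic energy between the separate, relaxed molecules of the two sides at B3LYP/def2-SVP//B3LYP-D3(BJ)/def2-SVP in the gas phase. The remaining entry is a -5.5 kcal/mol reaction energy in electronic energy between the separate, relaxed molecules of the two sides at ωB97M-V/def2-TZVP//B3LYP-D3(BJ)/def2-SVP in the gas phase.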